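Bonds to make in `CC(C)(C)[C:8]#[N+:9][N-:1]C.NC(=O)[CH:2]=[CH2:6]>>CC(C)(C)[C:8]1=[N:9][N:1](C)[CH2:6][C@H:2]1C(N)=O`: C8-C2 and N1-C6. Between them they close a ring of five atoms: N1, N9, C8, C2 and C6. As drawn, C2-C6 drops to a single bond and C8-N9 goes from triple to double.

The molecule `C[N-:1][N+:9]#[C:8]C(C)(C)C` stays the same in both reactions, and the other one is where the change sits: `[CH2:6]=[CH:2]C(N)=O` carries a carbamoyl group on C2, `[CH2:6]=[CH:2]C` a methyl group on C2. The varied group stands directly on an atom that gains a bond (C8-C2), one atom away from C6, the methylene end that takes N1-C6.

Open questions for myself. What does swapping methyl for carbamoyl do to the barrier? Does C8-C2, the bond at the changed atom, come further than N1-C6 at the transition state, and does that differ between the two members? Where does each reaction end?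

Energies need a convention: unless something else is named, barriers are counted from the separated molecules and given in electronic energy, in the gas phase, at ωB97M-V/def2-TZVP//B3LYP-D3(BJ)/def2-SVP. Going from the methyl member to the carbamoyl member lowers the barrier in electronic energy above the separated molecules at ωB97M-V/def2-TZVP//B3LYP-D3(BJ)/def2-SVP in the gas phase by 9.2 kcal/mol, from 7.5 kcal/mol to -1.7 kcal/mol.

Now the transition states, one member at a time. The bond orders are of Wiberg's kind, in the IAO basis, at B3LYP-D3(BJ)/def2-SVP. The group sits on C2, and the bond to ask about next is C8-C2. How far has it come against N1-C6 with methyl on C2? At the transition state of the methyl member, C8-C2 and N1-C6 are about equally far along. And with carbamoyl on C2? N1-C6 and C8-C2 are about equally far along at the transition state of the carbamoyl member. Where on the path do these two saddle points stand? The transition state is early in both members. Do the forming bonds themselves differ between the members? The two members are about the same in the C8-C2 distance, the N1-C6 distance, the share of its change in bond order that C8-C2 has made and the share of its change in bond order that N1-C6 has made, all at the transition state.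

At the end of the path stands the closed ring, `C[N:1]1[CH2:6][C@@H:2](C(N)=O)[C:8](C(C)(C)C)=[N:9]1` with the carbamoyl group and `C[C@@H:2]1[CH2:6][N:1](C)[N:9]=[C:8]1C(C)(C)C` with the methyl group, each with C8-N9 as a double bond and C2-C6 as a single bond. For these two products, the reaction energy in electronic energy between the separate, relaxed molecules of the two sides at ωB97M-V/def2-TZVP//B3LYP-D3(BJ)/def2-SVP in the gas phase for the methyl member, -69.0 kcal/mol, is higher than that for the carbamoyl member, -73.1 kcal/mol.

One last look at the two barriers: the barrier in electronic energy above the separated molecules at B3LYP-D3(BJ)/def2-SVP in the gas phase for the carbamoyl member, -5.9 kcal/mol, is lower than that for the methyl member, 3.8 kcal/mol.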